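Across `C[C:3]([CH:8]=[CH2:5])=[CH2:1].O=C[C:7]#[C:4]c1ccccc1>>C[C:3]1=[CH:8][CH2:5][C:4](c2ccccc2)=[C:7](C=O)[CH2:1]1`, the bonds that have to be made are C5-C4 and C1-C7, and what has to be broken lies in the double bonds C3-C1 and C5-C8 and the triple bond C4-C7.

The step drawn here, read from left to right, is a Diels-Alder reaction with an alkyne as the dienophile. Turning an acyl group about its bond to the alkyne carbon can give more than one saddle point, and only one of them is given here, so its barrier is not shown to be the lowest; a check of eight reactions of amide, aldehyde, trifluoromethyl ketone and diester alkynes (b3lyp-d3bj with def2-svp, up to five starts each) found two to four, the two lowest about the same in height on six, close on two.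

On the left stand two molecules. The diene `[CH2:5]=[CH:8][C:3](=[CH2:1])C` is isoprene, a chain of four carbons running C1, C3, C8, C5, with a methyl group on C3 and one hydrogen on C8; C1 and C5 are its methylene ends. The alkyne `O=C[C:7]#[C:4]c1ccccc1` carries an aldehyde group on C7 and a phenyl ring on C4. On the right stands one molecule, `C[C:3]1=[CH:8][CH2:5][C:4](c2ccccc2)=[C:7](C=O)[CH2:1]1`, with a new ring of six carbons running C1, C3, C8, C5, C4, C7 and back to C1. The new bond C5-C4 ties a methylene end to the phenyl-bearing carbon, and the new bond C1-C7 ties the other methylene end to the aldehyde-bearing carbon. C8-C3 rises to a double bond. C5-C8 drops to a single bond, and so does C3-C1. C4-C7, triple on the left, is double on the right. The ring thus holds two double bonds, with C1 and C5 as the ring methylene carbons between them. C3 and C4 are three ring bonds apart in either direction, while C1 alone lies between C3 and C7.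

Both levels are run on one set of geometries, from B3LYP-D3(BJ)/def2-SVP; electronic energies in the gas phase are used throughout; by reaction energy is meant the difference between the separate, relaxed molecules of the two sides. This step's reaction energy is -63.1 kcal/mol at M06-2X/def2-TZVP and -66.3 kcal/mol at ωB97M-V/def2-TZVP: a shift of -3.2 kcal/mol. In this class, with 393 steps counted, the median shift is -3.6 kcal/mol and eight of ten fall between -4.7 kcal/mol and -2.4 kcal/mol; this step is among those counted and lies inside that span. As to a further step of the class, take 3.6 kcal/mol off its reaction energy at M06-2X/def2-TZVP to estimate the one at ωB97M-V/def2-TZVP, with a margin of 1.2 kcal/mol (how far that span reaches from its median); the margin tells how well the one level can stand in for the other in this class, not how accurate either is. Worked on this step, -63.1 kcal/mol less 3.6 kcal/mol makes -66.7 kcal/mol; at ωB97M-V/def2-TZVP the calculation gives -66.3 kcal/mol, a gap of 0.4 kcal/mol, inside the margin; without the median shift the two values lie 3.2 kcal/mol apart.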